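Look at what the drawing puts around the reacting carbon in this reaction: `FC(F)(F)C[C@@:8]1([Cl:9])[N:1]=[N:3]1>>FC(F)(F)C[C:8][Cl:9].[N:1]#[N:3]`. The step drawn here, read from left to right, is a loss of dinitrogen from a diazirine to a carbene.

Take the left side, `FC(F)(F)C[C@@:8]1([Cl:9])[N:1]=[N:3]1`. C8 carries a chlorine atom, Cl9, and a methylene carbon, and the next carbon along that chain is the one with three fluorine atoms, the trifluoromethyl group. What else is bonded to C8? The two nitrogen atoms, N1 and N3. With C8 they make a ring of three atoms, and the bond between the two nitrogen atoms in that ring is drawn double. Count the bonds at C8 and you reach four: two to nitrogen, one to chlorine, one to the methylene carbon. The methylene carbon carries two hydrogen atoms, and C8 carries none. Are any formal charges drawn? None, on either side of the arrow.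

Now, which bonds change? C8-N1 breaks and C8-N3 breaks, and the ring is gone. N1-N3 is drawn double on the left of the arrow and triple on the right, in `N#N`, a separate molecule made of those two nitrogen atoms. And what is new on the carbon side? In `FC(F)(F)C[C:8][Cl:9]`, C8 bears two substituents, Cl9 and the methylene carbon. You will find C8-Cl9 drawn as a single bond on both sides of the arrow. The trifluoromethyl group and its link to the methylene carbon are drawn alike on both sides.

The geometries come from B3LYP-D3(BJ)/def2-SVP; the barriers, electronic energies in the gas phase, count from the reactant at its lowest located minimum. This step's barrier reads 35.3 kcal/mol at B3LYP/def2-SVP and 34.8 kcal/mol at B3LYP-D3(BJ)/def2-SVP, a move by -0.5 kcal/mol. That move has a median of -0.3 kcal/mol in its class (53 steps computed alike) and runs from -0.9 kcal/mol to +0.6 kcal/mol in eight of ten: this step lies inside that span. Between B3LYP/def2-SVP and B3LYP-D3(BJ)/def2-SVP the class's median move is small, -0.3 kcal/mol: on a next step of this class computed alike it is the allowance that counts: 0.9 kcal/mol around the barrier at B3LYP/def2-SVP with the median added, as in eight of ten or more of these steps. This step's own sum, 35.0 kcal/mol, misses its barrier at B3LYP-D3(BJ)/def2-SVP by 0.2 kcal/mol: within the allowance; taken as it is, the barrier at B3LYP/def2-SVP misses that at B3LYP-D3(BJ)/def2-SVP by 0.5 kcal/mol; this step is one of the 53 steps counted.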